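`CC(C)(C)OC[C:2]#[CH:9].C1CO[BH:8]O1`

Which bonds have to be made and which broken among C2, C9, B8 and H8 in `CC(C)(C)OC[C:2]#[CH:9].C1CO[BH:8]O1>>CC(C)(C)OC[C:2](=[CH2:9])[B:8]1OCCO1`?

As drawn, from left to right, this step is a hydroboration of an alkyne by a free monomeric borane, boron and hydrogen adding to one side over four centres.

New on the product side are C2-B8 and C9-H8; B8-H8 is gone. H8 passes from B8 to C9. C2-C9 is drawn as a triple bond on the left and as a double bond on the right.

The left side has two molecules. The alkyne is a tert-butyl propargyl ether: C9 is its terminal carbon and bears one hydrogen, and C2 is bonded to a methylene group, whose carbon is bonded to the ether oxygen, and that oxygen bears the tert-butyl group. The borane is a five-membered ring of one boron, two oxygens and two carbons, with both oxygens bonded to the boron and linked to each other through a two-carbon bridge. B8 is that boron, and H8 is the one atom on it outside the ring.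

The right side is one molecule, an alkenyl boronic ester. C9 is a terminal methylene end carrying the former H8 and the hydrogen it already had. C2 bears B8 and the methylene group of the ether arm, is double-bonded to C9, and has no hydrogen. B8 is bonded to C2 and the two ring oxygens.

A reaction energy is the difference between the separate, relaxed molecules of the two sides; the energies are electronic, in the gas phase; both levels are run on one set of geometries, from B3LYP-D3(BJ)/def2-SVP.

The reaction energy of this step is -50.6 kcal/mol at B3LYP/def2-SVP, -54.7 kcal/mol at B3LYP-D3(BJ)/def2-SVP; the shift is -4.1 kcal/mol.

Among the 155 steps counted for this class, the same change of level shifts the reaction energy by -5.3 kcal/mol in the median, by -7.7 kcal/mol to -4.1 kcal/mol in eight of ten; this step is among those counted and lies at the upper end of that span.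

For a further step in this class, take 5.3 kcal/mol off the value at B3LYP/def2-SVP, and the result estimates that step's reaction energy at B3LYP-D3(BJ)/def2-SVP, allowing 2.4 kcal/mol, as far as that span reaches from the median; the margin tells how well the one level can stand in for the other in this class, not how accurate either is.

For this step the rule yields -50.6 kcal/mol less 5.3 kcal/mol, that is -55.9 kcal/mol; the value computed at B3LYP-D3(BJ)/def2-SVP is -54.7 kcal/mol, 1.2 kcal/mol away, inside the margin; taken over unchanged, the value at B3LYP/def2-SVP would lie 4.1 kcal/mol from the one at B3LYP-D3(BJ)/def2-SVP.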